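`C[CH:3]=[N+:7]=[N-:4].CCO[C:2]#[CH:8]>>CCO[C:2]1=[CH:8][N:4]=[N:7][C@@H:3]1C`

`C[CH:3]=[N+:7]=[N-:4].CC(C)[C:2]#[CH:8]>>CC(C)[C:2]1=[CH:8][N:4]=[N:7][C@H:3]1C`

The pair shown is made of two reactions of a single class: each time, from left to right as drawn, a 1,3-dipolar cycloaddition of a diazo compound to an alkyne.

One group is the single change between the two: the ethoxy member has an ethoxy group on C2 of the alkyne, bonded through its oxygen, and the isopropyl member has an isopropyl group on C2, bonded through its central carbon. On the left of each reaction stand two molecules: the same diazo compound, with a methyl group on C3 and the chain C3, N7, N4, and the alkyne, with C2 triply bonded to C8 and a hydrogen on C8. On the right of each stands one molecule, with a ring of five atoms: C2, C8, N4, N7, C3. Two bonds form, C3-C2 and N4-C8. C3-N7 drops to a single bond, and C2-C8 is a double bond on the right. The plus charge on N7 and the minus charge on N4 are gone. The changed group stands directly on C2 on both sides: on an alkyne carbon on the left, on the ring carbon bonded to C3 and C8 on the right.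

Lower means further towards the negative; at 1.0 kcal/mol or less apart, two reaction energies are too close to call; reactants and products keep the structures optimised at B3LYP-D3(BJ)/def2-SVP, where their harmonic frequencies are computed as well; the reaction energies compared come from the single level B3LYP-D3(BJ)/def2-SVP, for the gas phase; either member's reaction energy is a difference between the separate, relaxed molecules of the two sides: right-hand side less left-hand side; in the free energies the temperature is 298.15 K and each molecule is an ideal gas at 1 atm; where two molecules become one, the free motion of two is traded for vibration in one, and the entropy so lost puts the reaction energy in free energy above the electronic one.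

In electronic energy, -65.4 kcal/mol is computed as the reaction energy of the ethoxy member, -56.0 kcal/mol as that of the isopropyl member; the difference comes to 9.4 kcal/mol, and the lower value belongs to the ethoxy member.

The reaction energies in free energy are -46.4 kcal/mol (the ethoxy member) and -37.2 kcal/mol (the isopropyl member), so that the ethoxy member lies 9.2 kcal/mol lower.

Run the isopropyl member's reaction forwards and the ethoxy member's backwards, on paper: the energy of that exchange is the isopropyl member's reaction energy less the ethoxy member's.

Between electronic energy and free energy the shifts in reaction energy are +19.0 kcal/mol for the ethoxy member, +18.8 kcal/mol for the isopropyl member: the difference goes from +9.4 kcal/mol to +9.2 kcal/mol, a change of 0.2 kcal/mol.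

In this class, where 566 pairs of 491 reactions are counted, the median sizes are 17.7 kcal/mol for the shift of a reaction energy and 0.6 kcal/mol for the change of a difference; in eight pairs out of ten the change stays at 1.3 kcal/mol or less; 448 pairs can be ranked in electronic energy, and in free energy the ranking is unchanged in 392, reversed in none and lost, as too close, in 56; the pairs counted for the class include this pair.

If a further pair from the class is to be judged, take the difference as it stands in electronic energy and use that value in free energy: eight pairs out of ten stay within 1.3 kcal/mol; the ranking is kept in 392 of 448 ranked pairs; for a single reaction energy the median shift is 17.7 kcal/mol: at least twice a difference's 0.6 kcal/mol; whether the harmonic treatment is right in itself, these counts do not say.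

The rule, applied to this pair, misses by 0.2 kcal/mol, within the 1.3 kcal/mol allowed; and the ethoxy member keeps the lower reaction energy from electronic energy to free energy.

How often such an estimate holds was counted on some computed cases of the class; for further cases it may hold less often.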